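`C[C:4](=O)[OH:6].C/[CH:8]=[N:2]/O`

The bonds to be made and broken all lie among C4, O6, N2 and C8 in this reaction: `C[C:4](=O)[OH:6].C/[CH:8]=[N:2]/O>>C[C:4](=O)[N:2](O)[CH:8](C)[OH:6]`. A class here gathers steps in which the same bonds change; in this step a carbon-nitrogen bond forms, a carbon-oxygen bond forms, a carbon-oxygen bond breaks and a carbon-nitrogen double bond becomes a single bond; its fellow members are steps that start from two molecules, from a public data set, recomputed here. For the class it counts which bonds change and which of them share an atom, nothing else in the molecules; no member has more than 10 non-hydrogen atoms. The acid here is acetic acid, `C[C:4](=O)[OH:6]`: C4 is its carbonyl carbon, bearing a methyl group and a doubly bonded oxygen, and O6 is its hydroxyl oxygen. The other partner is acetaldehyde oxime, `C/[CH:8]=[N:2]/O`: C8 bears a methyl group and a hydrogen and is doubly bonded to N2, and N2 bears a hydroxyl group. C4-O6 breaks and parts the hydroxyl oxygen from the acid carbon. C4-N2 forms, tying the acetyl carbon to the oxime nitrogen. O6-C8 forms, placing that same oxygen on the oxime carbon. C8-N2 drops to a single bond. At the saddle point the reacting atoms C4, N2, C8 and O6 form a ring of four atoms. The product, `C[C:4](=O)[N:2](O)[CH:8](C)[OH:6]`, is new in two bonds: C4 now bears N2 in place of O6, and C8 now bears O6 as a hydroxyl group along with its methyl group and hydrogen, while N2 bears the acetyl group, its hydroxyl group and C8. Barriers from the separated molecules, in electronic energy, in the gas phase, on geometries optimised at B3LYP-D3(BJ)/def2-SVP. The barrier of this step: 53.2 kcal/mol at M06-2X/def2-TZVP; 50.6 kcal/mol at ωB97M-V/def2-TZVP; the move, -2.6 kcal/mol. For that change the class's median is -2.6 kcal/mol over 70 steps computed alike; eight of ten lie between -3.7 kcal/mol and -1.7 kcal/mol; this step lies inside that span. Take the barrier at M06-2X/def2-TZVP of a next step computed alike and add the median of its class; the barrier at ωB97M-V/def2-TZVP should lie within 1.1 kcal/mol of that: eight of ten or more of the counted steps lay inside. With nothing added this step's barriers at M06-2X/def2-TZVP and at ωB97M-V/def2-TZVP lie 2.6 kcal/mol apart; adding the median gives 50.6 kcal/mol and leaves 0.0 kcal/mol: within the allowance. This step belongs to the 70 steps counted.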